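On the left of `C[CH2:9][S:7][S@:4](c1ccccc1F)=[O:5]>>C[CH:9]=[S:7].Fc1ccccc1[S:4][OH:5]`, C9 bears a methyl group, H9, a second hydrogen and S7, and S7 links C9 to S4. S4 is a stereocentre as drawn: it bears S7, O5 as a doubly bonded oxygen, and a phenyl ring with fluorine on the carbon next to the one attached to S4. The step drawn here, read from left to right, is a syn elimination of a thiosulfinate over five centres, giving a thiocarbonyl compound and a sulfenic acid. H9 passes from C9 to O5: H9-C9 breaks and H9-O5 forms, and S7-S4 breaks in the same step. C9-S7 rises to a double bond, and S4-O5 drops to a single bond. At the saddle point the reacting atoms H9, C9, S7, S4 and O5 form a ring of five atoms. One reactant molecule gives two product molecules: `C[CH:9]=[S:7]`, where C9 now bears the methyl group and one hydrogen beside its double bond to S7, and `[OH:5][S:4]c1ccccc1F`, where S4 bears the fluorinated phenyl ring and O5, and O5 bears the former H9. Geometries from B3LYP-D3(BJ)/def2-SVP; on them electronic energies in the gas phase, barriers from the reactant at its lowest located minimum. At M06-2X/def2-TZVP this step's barrier is 26.8 kcal/mol, at ωB97M-V/def2-TZVP 28.9 kcal/mol: a move by +2.1 kcal/mol. The median move among 96 steps of its class computed alike is +2.1 kcal/mol; the middle eight tenths reach from +1.8 kcal/mol to +2.2 kcal/mol: this step lies inside that span. Take what M06-2X/def2-TZVP gives for the barrier of a next step computed alike, add the class's median, and the result estimates the ωB97M-V/def2-TZVP barrier within an allowance of 0.3 kcal/mol: in the class itself that held for eight of ten or more of the steps. This step's own barriers, 26.8 kcal/mol at M06-2X/def2-TZVP and 28.9 kcal/mol at ωB97M-V/def2-TZVP, differ by 2.1 kcal/mol; the class's median added gives a sum of 28.9 kcal/mol, 0.0 kcal/mol away: within the allowance. This step does not belong to the 96 steps counted.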